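Look at the two molecules as drawn, and start with the ring: `C[c:11]1[n:5][cH:2][cH:9][n:8][n:10]1`. It has six members, three nitrogens and three carbons. C11 carries a methyl group and has N5 and N10 as its neighbours in the ring. C9 carries a hydrogen and has C2 and N8 as its neighbours. What links these two carbons? They stand opposite each other, with N5 and C2 on one path round the ring and N10 and N8 on the other. Now the partner: `COC[C:1](C)=[CH2:4]`. Its double bond runs between C1 and C4. C1 carries a methyl group and a methoxymethyl group, and C4 is a methylene end with two hydrogens.

What comes out? `COC[C@:1]1(C)[C@@:11]2(C)[N:5]=[CH:2][C@H:9]([N:8]=[N:10]2)[CH2:4]1`. Read it from C11, and you find C1 attached to C11 and C4 attached to C9. The ring carbon with the methyl group has met the alkene carbon with two groups, and C9 has met the methylene end. Which bonds must form, then? Two: C11-C1 forms and C9-C4 forms. How many bridges now join C11 and C9? Three, each of two atoms: N5 and C2, N10 and N8, C1 and C4. Any two of these bridges close a six-membered ring. And what has become of the old ring? As drawn, the product has a carbon-nitrogen double bond between N5 and C2 and a nitrogen-nitrogen double bond between N10 and N8. All of this belongs to the same step. How high is the barrier to that step?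

Each number in a solvent rests on single points at the gas-phase geometries, in electronic energy at B3LYP-D3(BJ)/def2-SVP, and is set against the gas phase; the barrier is counted from the complex of the two partners; up to 0.5 kcal/mol counts as about the same. In the calculation this step has a barrier of 24.6 kcal/mol in the gas phase. For acetonitrile, the conductor-like model lowers the barrier by 0.7 kcal/mol; SMD lowers it by 0.5 kcal/mol: the second counts as about the same as in the gas phase. For toluene, the conductor-like model lowers the barrier by 0.3 kcal/mol; SMD raises it by 0.3 kcal/mol: both count as about the same as in the gas phase. Acetonitrile and toluene leave the barrier about where the other does, 0.4 kcal/mol apart, both in the conductor-like model. By charge is meant the IAO charge. The labelled atoms are C11, N5, C2, C9, N8 and N10 of the ring and C1 and C4 of the alkene: at them C11-C1 forms, C9-C4 forms, N10-N8 rises to a double bond, N5-C2 rises to a double bond, and C11-N10, C11-N5, N8-C9, C2-C9 and C1-C4 each drops to a single bond. Signs aside, the labelled atoms bear about as much charge at the transition state as at the reactant end of the path. In every 100 steps computed alike whose labelled atoms bear about as much charge, signs aside, at the transition state, acetonitrile in the conductor-like model lowers the barrier in 51, raises it in 16 and leaves it about the same in 33: this step belongs to the 51 with the lower barrier; in SMD acetonitrile leaves this step's barrier about the same.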